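The forecaster thought at once of the two methyl groups on the saturated ring carbon. The step as drawn is `CCC[C:8]1=[CH:7][C:1](C)(C)[S:3][CH:6]=[CH:2]1>>CCC/[C:8]([CH:7]=[C:1](C)C)=[CH:2]/[CH:6]=[S:3]`. As drawn, from left to right, this step is a six-electron ring opening of a 2H-thiopyran, in which the bond from sulfur to the saturated ring carbon breaks, to an open-chain thiocarbonyl compound with a cis middle double bond.

The drawn ring has six members. It holds one sulfur and five carbons. C1 is the saturated carbon, it bears both methyl groups, and it is bonded to S3 and C7. C8 bears the propyl group. C7 and C8 share a double bond in the ring, and so do C2 and C6. S3-C1 breaks. In the open chain as drawn, C1-C7, C8-C2 and S3-C6 are double bonds, while C7-C8 and C2-C6 are single bonds.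

The forecaster reasoned that a bond from sulfur to a tertiary carbon should be the weakest kind of carbon-sulfur single bond in such a ring. It reasoned that the methyl groups should loosen S3-C1 further. The forecaster judged a carbon-sulfur double bond to be a poor pi bond. It concluded that the open-chain product should lie well above the ring. An uphill opening should have its transition state displaced toward the product, with S3-C1 already stretched and the new carbon-sulfur double bond partly formed. The forecaster reasoned that S3-C1 should reach a considerably greater length than the matching bond in an oxygen ring because sulfur is large. The forecaster thought that an orbitally allowed and concerted path should restrain the barrier. It thought that the climb to the product and the loss of the sulfur-carbon bond should push the barrier up. The forecaster concluded that the transition state should be late. It guessed one figure for the barrier and one for S3-C1.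

The geometry comes first, since it can be stated before any energy enters. For the breaking bond the optimised structures have S3-C1 at 1.86 Å at the reactant end of the path and S3-C1 at 2.65 Å at the transition state. The forecast of 2.48 Å for S3-C1 proved 0.17 Å too short.

How far have the bonds come at the saddle point? Bond orders are Wiberg bond orders in the IAO basis and charges are IAO charges, at B3LYP-D3(BJ)/def2-SVP. The bond under cleavage retains a bond order of 0.27 for S3-C1 at the transition state, and S3-C1 has made 74% of its change in bond order. The three bonds drawn double in the open chain carry a bond order of 1.54 for S3-C6, a bond order of 1.47 for C1-C7 and a bond order of 1.39 for C8-C2. The two bonds drawn double in the ring carry a bond order of 1.34 for C7-C8 and a bond order of 1.39 for C2-C6. The blind forecast that the transition state would be late holds: the transition state is late.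

The two atoms of the breaking bond can also be followed by their charges. Sulfur has 0.15 e on S3 at the reactant end of the path and -0.09 e on S3 at the transition state. The carbon with the methyl groups has -0.01 e on C1 at the reactant end of the path and 0.13 e on C1 at the transition state.

The energies remain. Throughout, here the level is ωB97X-D/def2-SVP//B3LYP-D3(BJ)/def2-SVP in the gas phase, energies are told in electronic energy and a barrier is measured from the minimum at the reactant end of the path, save where something else is named. Between the ring and the open chain stands a reaction energy that comes to 21.3 kcal/mol in electronic energy between the minima at the two ends of the path at ωB97X-D/def2-SVP//B3LYP-D3(BJ)/def2-SVP in the gas phase. The path has a single stage. Two continuum treatments of the medium come next. With the first, the barrier, counted from the reactant at its lowest located minimum, moves by 0.5 kcal/mol on the way from the gas phase into a conductor-like polarizable continuum model of toluene, at B3LYP-D3(BJ)/def2-SVP, in electronic energy: the two values count as about the same. With the second, the barrier, counted from the reactant at its lowest located minimum, moves by 0.7 kcal/mol on the way from the gas phase into the SMD (solvation model based on density) continuum model of toluene, at B3LYP-D3(BJ)/def2-SVP, in electronic energy: the two values count as about the same. Last comes the height of the saddle point across the functionals and basis sets: keeping the structures of the saddle point and of the minima on both sides as B3LYP-D3(BJ)/def2-SVP gave them, the barrier in electronic energy above the minimum at the reactant end of the path in the gas phase is 22.4 kcal/mol at B3LYP-D3(BJ)/def2-SVP, 21.4 kcal/mol at B3LYP/6-31G(d), 26.6 kcal/mol at PBE0-D3(BJ)/def2-SVP, 29.1 kcal/mol at ωB97X-D/def2-TZVP and 28.4 kcal/mol at ωB97X-D/def2-SVP. The blind forecast of 30.0 kcal/mol for the barrier in electronic energy above the minimum at the reactant end of the path at ωB97X-D/def2-SVP//B3LYP-D3(BJ)/def2-SVP in the gas phase proved 1.6 kcal/mol too high, which counts as a hit.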